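`C[S:2]Cc1cccc(Cl)c1.C#C[CH2:4][Br:9]`

I look at what is drawn before anything else. S2 carries a methyl group and a benzyl arm. The ring of that arm bears a chlorine. C4 is a methylene carbon, and it carries Br9 and stands next to the alkyne. Here is the whole step: `C[S:2]Cc1cccc(Cl)c1.C#C[CH2:4][Br:9]>>C#C[CH2:4][S@+:2](C)Cc1cccc(Cl)c1.[Br-:9]`. S2-C4 forms. C4-Br9 breaks. On the right S2 bears a positive charge, and Br9 stands alone as bromide. As drawn, from left to right, this step is a bimolecular alkylation of a sulfide by an alkyl halide to a sulfonium salt.

S2-C4 and C4-Br9 are the two bonds I watch. Now I ask how high the climb might be and where the path might end. The forecaster pictured the sulfur attacking C4 from the back side. The forecaster reasoned that the alkyne would support C4 at the transition state through conjugation. The forecaster judged bromide an excellent leaving group. The forecaster thought the chlorine-bearing arm would slightly temper the sulfur. The forecaster assumed that the polar medium would lower the transition state relative to the neutral reactants. From this one would expect a barrier under that of a plain primary alkyl bromide. The forecaster reasoned that a strong sulfur-carbon bond would replace a weaker carbon-bromine bond. It thought the medium would accommodate the ions. It concluded that the step should run downhill.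

Now I need real energies, so I fix my ground. The level is ωB97M-V/def2-TZVP//B3LYP-D3(BJ)/ma-def2-SVP (with p functions on hydrogen) in a conductor-like polarizable continuum model of acetonitrile and the energies are given in electronic energy, unless something else is named; a barrier is counted from the separated molecules; the geometries were optimised in that medium too.

I begin with the bare saddle point. The calculation gives a barrier of 17.0 kcal/mol in electronic energy above the separated molecules at ωB97M-V/def2-TZVP//B3LYP-D3(BJ)/ma-def2-SVP (with p functions on hydrogen) in a conductor-like polarizable continuum model of acetonitrile. The blind forecast of 18.0 kcal/mol for the barrier in electronic energy above the separated molecules at ωB97M-V/def2-TZVP//B3LYP-D3(BJ)/ma-def2-SVP (with p functions on hydrogen) in a conductor-like polarizable continuum model of acetonitrile was 1.0 kcal/mol too high, which counts as a hit.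

I commit to that as my reference and climb the ladder of energies one rung at a time. I keep the separated molecules as my zero for the whole ladder. The first rung is a barrier of 17.1 kcal/mol in electronic energy with zero-point energy above the separated molecules at ωB97M-V/def2-TZVP//B3LYP-D3(BJ)/ma-def2-SVP (with p functions on hydrogen) in a conductor-like polarizable continuum model of acetonitrile. The second rung brings a barrier of 17.4 kcal/mol in enthalpy above the separated molecules at ωB97M-V/def2-TZVP//B3LYP-D3(BJ)/ma-def2-SVP (with p functions on hydrogen) in a conductor-like polarizable continuum model of acetonitrile. The third rung is a barrier of 28.3 kcal/mol in free energy (harmonic, 1 atm) above the separated molecules at ωB97M-V/def2-TZVP//B3LYP-D3(BJ)/ma-def2-SVP (with p functions on hydrogen) in a conductor-like polarizable continuum model of acetonitrile. I treat the low modes next and land on a barrier of 30.0 kcal/mol in free energy (low modes after Grimme, 1 atm) above the separated molecules at ωB97M-V/def2-TZVP//B3LYP-D3(BJ)/ma-def2-SVP (with p functions on hydrogen) in a conductor-like polarizable continuum model of acetonitrile.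

One choice remains on this ladder. A standard state says at which pressure or concentration each dissolved molecule is counted when its free energy is written down. I change that state and find a barrier of 26.4 kcal/mol in free energy (harmonic, 1 M) above the separated molecules at ωB97M-V/def2-TZVP//B3LYP-D3(BJ)/ma-def2-SVP (with p functions on hydrogen) in a conductor-like polarizable continuum model of acetonitrile. The low-mode treatment on the same state comes to a barrier of 28.1 kcal/mol in free energy (low modes after Grimme, 1 M) above the separated molecules at ωB97M-V/def2-TZVP//B3LYP-D3(BJ)/ma-def2-SVP (with p functions on hydrogen) in a conductor-like polarizable continuum model of acetonitrile.

Now I move the zero itself. The two partners can form a complex at the reactant end of the path, and that minimum is a starting point of its own. Counted from there, the calculation has a barrier of 22.4 kcal/mol in electronic energy above the complex of the two partners at ωB97M-V/def2-TZVP//B3LYP-D3(BJ)/ma-def2-SVP (with p functions on hydrogen) in a conductor-like polarizable continuum model of acetonitrile. For the free energy I note a barrier of 23.1 kcal/mol in free energy (harmonic, 1 M) above the complex of the two partners at ωB97M-V/def2-TZVP//B3LYP-D3(BJ)/ma-def2-SVP (with p functions on hydrogen) in a conductor-like polarizable continuum model of acetonitrile.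

How far apart do the two zeros lie? Counted from the complex of the two partners the barrier in electronic energy at B3LYP-D3(BJ)/ma-def2-SVP (with p functions on hydrogen) in a conductor-like polarizable continuum model of acetonitrile is 6.3 kcal/mol higher than counted from the separated molecules. One caution: in a basis of this size each partner borrows the other's basis functions once the two are close, which lowers the complex and the transition state by a few kcal/mol against the separated molecules (basis-set superposition).

I turn from the climb to where the step leads.

The path has a -6.4 kcal/mol reaction energy in electronic energy between the minima at the two ends of the path at ωB97M-V/def2-TZVP//B3LYP-D3(BJ)/ma-def2-SVP (with p functions on hydrogen) in a conductor-like polarizable continuum model of acetonitrile. The geometry method has a -6.4 kcal/mol reaction energy in electronic energy between the minima at the two ends of the path at B3LYP-D3(BJ)/ma-def2-SVP (with p functions on hydrogen) in a conductor-like polarizable continuum model of acetonitrile. The two sides have a -5.4 kcal/mol reaction energy in electronic energy between the separate, relaxed molecules of the two sides at ωB97M-V/def2-TZVP//B3LYP-D3(BJ)/ma-def2-SVP (with p functions on hydrogen) in a conductor-like polarizable continuum model of acetonitrile. The blind forecast of -8.0 kcal/mol for the reaction energy in electronic energy between the separate, relaxed molecules of the two sides at ωB97M-V/def2-TZVP//B3LYP-D3(BJ)/ma-def2-SVP (with p functions on hydrogen) in a conductor-like polarizable continuum model of acetonitrile was 2.6 kcal/mol too low.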